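A: What did the forecaster have to go on? Only the drawn structures, the list of bonds that change, the level and the medium. No computed number reached it. The reactant is `C[C:3]1([NH:5]O)[N:2](N)[C:6]1=O`, the product `C/[C:3](=[N:2]\N)[C:6](=O)[NH:5]O`.

B: Read the reactant for me.

A: C3, N2 and C6 make a three-membered ring. C3 carries a methyl group and the nitrogen N5, which bears a hydroxyl group. N2 carries an amino group, and C6 is a carbonyl carbon.

B: And the product?

A: An open chain. N5-C3 breaks, C6-N2 breaks, N5-C6 forms. C3-N2 rises to a double bond. The four reacting atoms form a ring of four at the saddle point.

B: How did the forecaster argue toward a height for the barrier?

A: The forecaster reasoned that a three-membered ring should open at small cost because its bent bonds are weak. It reasoned that the lone pair on N2 could push in as the ring bond loosens, and that the carbonyl carbon would readily accept the migrating nitrogen. The forecaster thought that a shift of nitrogen joined to ring cleavage would need some organisation. It therefore expected a barrier of middling height.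

B: And the look of the transition state?

A: The forecaster expected the product to lie far below the reactant. From that it inferred that the transition state should resemble the reactant, so it guessed an early one. The forecaster pictured the old bond from N5 as only slightly stretched, and it expected the new contact of N5 to be long.

B: Then the geometry. What stands at the saddle point?

A: The calculation gives N5-C3 at 1.58 Å and C6-N2 at 1.92 Å and N5-C6 at 1.62 Å at the transition state. On the two breaking bonds: C6-N2 at the transition state, 1.92 Å, is longer than N5-C3, 1.58 Å.

B: Lengths are one measure. What of the bond orders?

A: A word on terms: by bond order is meant the Wiberg bond order in the IAO basis, by charge the IAO charge, at B3LYP-D3(BJ)/def2-SVP on the data set's geometries. The calculation gives N5-C3 with a bond order of 0.76 at the transition state, C6-N2 with a bond order of 0.40 and N5-C6 with a bond order of 0.62. For the fourth bond it gives C3-N2 with a bond order of 1.10.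

B: How far has each one changed?

A: On the breaking pair: N5-C3 has made 27% of its change in bond order, and C6-N2 has made 68% of its change in bond order. On the forming bond: N5-C6 has made 53% of its change in bond order. C6-N2 is further along than N5-C3 at the transition state.

B: And averaged?

A: The three forming and breaking bonds have made 49% of their change in bond order on average at the transition state.

B: Where does the charge sit in that four-membered arrangement?

A: The calculation puts -0.41 e on N2 and 0.44 e on C6. The other two atoms carry 0.18 e on C3 and -0.08 e on N5.

B: Now the energies. Under what convention?

A: For what comes next, energies are given in electronic energy at B3LYP-D3/TZVP in the gas phase, unless something else is named, and a barrier is counted from the reactant as the data set optimised it on its own. The saddle point and the energies, at B3LYP-D3/TZVP, come from the RGD1 data set, which assigned the saddle point to this reaction with a trained classifier and reports no path followed from it at a DFT level; ours, on the data set's geometries, are the bond orders and charges, at B3LYP-D3(BJ)/def2-SVP. The data set lists this step in the opposite direction: the side told here as the reactant is the one that it lists as the product, and the barrier told here is counted from the data set's own energies of the saddle point and of that side.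

B: How high is the barrier?

A: The calculation gives a 49.8 kcal/mol barrier in electronic energy at B3LYP-D3/TZVP in the gas phase (above the reactant as the data set optimised it on its own).

B: And the balance between the two sides?

A: The calculation gives a reaction energy in electronic energy at B3LYP-D3/TZVP in the gas phase (between the molecules of the two sides, each as the data set optimised it on its own) that comes to -42.4 kcal/mol. The way back meets a reverse barrier of 92.2 kcal/mol in electronic energy at B3LYP-D3/TZVP in the gas phase (above the product as the data set optimised it on its own).

B: Go through the forecast item by item. The barrier?

A: On the barrier: the blind forecast of 27.0 kcal/mol for the barrier in electronic energy at B3LYP-D3/TZVP in the gas phase (above the reactant as the data set optimised it on its own) was 22.8 kcal/mol too low.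

B: The position of the transition state?

A: On its position: the blind forecast that the transition state would be early does not hold: the transition state is central.

B: The two bonds of N5?

A: On the breaking bond: the blind forecast of 1.80 Å for N5-C3 at the transition state was 0.22 Å too long. On the forming bond: the forecast of 2.05 Å for N5-C6 was 0.43 Å too long.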